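`C[C@H](c1ccccc1F)[CH:1]=[O+:8][BH-:3](C)C`

Two methyl groups and the hydrogen H3 sit on the boron B3 in `C[C@H](c1ccccc1F)[CH:1]=[O+:8][BH-:3](C)C>>C[C@H](c1ccccc1F)[CH2:1][O:8][B:3](C)C`, and the fourth atom on B3 is the oxygen O8. The step drawn here, read from left to right, is a hydride shift from boron to carbon in the Lewis adduct of a borane and a carbonyl compound. The reactant is the adduct of dimethylborane with an aldehyde: O8 is drawn doubly bonded to C1, which carries one hydrogen and is joined to a stereocentre bearing a methyl group, a hydrogen and an ortho-fluorophenyl group. The drawing places a formal negative charge on B3 and a formal positive charge on O8. Along the step the B3-H3 bond breaks, H3 passes to C1, and the new H3-C1 bond forms. C1-O8 drops to a single bond. The product is an alkoxydimethylborane: C1 now carries two hydrogens, the former H3 among them, O8 links C1 to B3, and B3 has three neighbours, the two methyl groups and O8. Neither B3 nor O8 bears a formal charge in the product. Every barrier is taken from the reactant at its lowest located minimum; no structure was relaxed in a solvent model: each such model acts on the gas-phase geometries as they are; the level is B3LYP-D3(BJ)/def2-SVP throughout, and the kind of energy is electronic. For this step a barrier of 11.9 kcal/mol in the gas phase stands beside one of 13.0 kcal/mol in a conductor-like polarizable continuum model of toluene: the change of medium shifts the barrier by +1.1 kcal/mol. With 257 steps of this class counted, this change of medium moves the barrier by +1.5 kcal/mol in the median; +1.1 kcal/mol to +1.9 kcal/mol covers eight of ten steps; this step, itself counted, lies at the lower edge of that span. When a further step of the class is taken up, add 1.5 kcal/mol to the value in the gas phase, and the result estimates that step's barrier in the conductor-like model of toluene, the margin being 0.4 kcal/mol (so far does the span reach from its median); the margin is as wide as the shift scatters in the class and says nothing of a model's accuracy. Carried out on this step, the rule gives 11.9 kcal/mol plus 1.5 kcal/mol, that is 13.4 kcal/mol, beside 13.0 kcal/mol computed in the conductor-like model of toluene, a distance of 0.4 kcal/mol, inside the margin; with nothing added the gap would be 1.1 kcal/mol.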